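The bonds to make and break stand in `CCC[C:1]#[N+:7][S-:5].C=CC[CH:2]=[CH2:9]>>C=CC[C@H:2]1[S:5][N:7]=[C:1](CCC)[CH2:9]1`: C1-C9 forms and S5-C2 forms. No bond is drawn as breaking outright, but C9-C2 drops to a single bond, and C1-N7, a triple bond on the left, is a double bond on the right. The product carries a five-membered ring, and the terminal alkene of the chain stays as drawn.

As drawn, from left to right, this step is a 1,3-dipolar cycloaddition of a nitrile sulfide to an alkene.

How high is the pass between these two sides? One saddle point can be quoted in several ways, so which kind of energy, which level and which medium does a given figure belong to? A starting convention comes before any figure. Unless something else is named, an energy here is an electronic energy at ωB97M-V/def2-TZVP on geometries from B3LYP-D3(BJ)/def2-SVP in the gas phase, and a barrier is counted from the separated molecules. On that footing, the calculation finds a barrier in electronic energy above the separated molecules at ωB97M-V/def2-TZVP//B3LYP-D3(BJ)/def2-SVP in the gas phase that comes to 9.2 kcal/mol.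

What becomes of this figure as the energy terms are extended? Zero-point energy comes in with a barrier in electronic energy with zero-point energy above the separated molecules at ωB97M-V/def2-TZVP//B3LYP-D3(BJ)/def2-SVP in the gas phase that comes to 10.1 kcal/mol.

The enthalpy of activation is the heat content of the saddle point minus that of the separated reactants, with zero-point and thermal energies included. For this step the enthalpy term appears as a barrier in enthalpy above the separated molecules at ωB97M-V/def2-TZVP//B3LYP-D3(BJ)/def2-SVP in the gas phase that comes to 9.7 kcal/mol.

And free energy? The harmonic treatment yields a barrier in free energy (harmonic, 1 atm) above the separated molecules at ωB97M-V/def2-TZVP//B3LYP-D3(BJ)/def2-SVP in the gas phase that comes to 21.7 kcal/mol.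

Does the treatment of the low modes matter? With the Grimme treatment, the step has a barrier in free energy (low modes after Grimme, 1 atm) above the separated molecules at ωB97M-V/def2-TZVP//B3LYP-D3(BJ)/def2-SVP in the gas phase that comes to 22.7 kcal/mol.

What does the standard state do? The harmonic route now shows a barrier in free energy (harmonic, 1 M) above the separated molecules at ωB97M-V/def2-TZVP//B3LYP-D3(BJ)/def2-SVP in the gas phase that comes to 19.8 kcal/mol, and the Grimme route shows a barrier in free energy (low modes after Grimme, 1 M) above the separated molecules at ωB97M-V/def2-TZVP//B3LYP-D3(BJ)/def2-SVP in the gas phase that comes to 20.8 kcal/mol.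

What do other levels say on the same geometries? The barrier in electronic energy above the separated molecules in the gas phase, always with the saddle point and the minima on both sides as optimised at B3LYP-D3(BJ)/def2-SVP, comes to 4.1 kcal/mol at B3LYP-D3(BJ)/def2-SVP, 6.8 kcal/mol at B3LYP-D3(BJ)/def2-TZVP, 3.5 kcal/mol at PBE0-D3(BJ)/def2-SVP, 5.7 kcal/mol at PBE0-D3(BJ)/def2-TZVP and 9.2 kcal/mol at ωB97M-V/def2-TZVP.

What does a surrounding continuum do? Going from the gas phase to a conductor-like polarizable continuum model of acetonitrile at B3LYP-D3(BJ)/def2-SVP, in electronic energy, raises the barrier, counted from the separated molecules, by 2.8 kcal/mol. A second solvent comes next. Going from the gas phase to a conductor-like polarizable continuum model of toluene at B3LYP-D3(BJ)/def2-SVP, in electronic energy, raises the barrier, counted from the separated molecules, by 1.5 kcal/mol.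

Where does the step lead?

The step shows a reaction energy of -36.6 kcal/mol in electronic energy between the minima at the two ends of the path at B3LYP-D3(BJ)/def2-SVP in the gas phase.

The ring closure brings a reaction energy of -44.5 kcal/mol in electronic energy between the minima at the two ends of the path at ωB97M-V/def2-TZVP//B3LYP-D3(BJ)/def2-SVP in the gas phase.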